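`Clc1ccccc1[N+:8](=[CH2:4])[CH-:2]/[CH:1]=[CH:7]\[CH3:9]`

H9-C4 is the bond to make and H9-C9 the bond to break in `Clc1ccccc1[N+:8](=[CH2:4])[CH-:2]/[CH:1]=[CH:7]\[CH3:9]>>Clc1ccccc1[N:8]([CH3:4])/[CH:2]=[CH:1]\[CH:7]=[CH2:9]`. As drawn, from left to right, this step is a [1,6] shift of hydrogen from a methyl group, cis to the dipole on the far carbon of the vinyl group, to the methylene end of a vinyl azomethine ylide, giving an N-methyl-1-aminodiene. On the left, N8 carries the formal positive charge. It is double-bonded to C4, a methylene carbon, and single-bonded to C2 and to a benzene ring; on that ring, chlorine stands on the carbon next to the one bonded to N8. C2 carries the formal negative charge and one hydrogen. C2 is single-bonded to C1, C1 is double-bonded to C7, and C7 holds C9, a methyl carbon with H9 among its three hydrogens. C2 and C9 stand cis across the C7-C1 double bond. On the right, the molecule has no formal charges. H9 has passed from C9 to C4. C4 is now a methyl group on N8, a neutral nitrogen with three single bonds. N8-C4 drops to a single bond. C1-C2 rises to a double bond, C7-C1 drops to a single bond, and C9-C7 rises to a double bond. C9 is a methylene end with two hydrogens, and the chain of C2, C1, C7 and C9 is a diene joined to N8 at C2. Across the C1-C2 double bond, N8 and C7 stand cis. The two levels differ in how the energy is computed, not in the structures: the geometries are those of B3LYP-D3(BJ)/def2-SVP; electronic energies in the gas phase are used throughout; each reaction energy is taken between the reactant and the product, each at its lowest located minimum. This step's reaction energy is -26.1 kcal/mol at B3LYP-D3(BJ)/def2-SVP and -29.6 kcal/mol at ωB97M-V/def2-TZVP; the shift is -3.5 kcal/mol. Among the 127 steps counted for this class, the median shift is -4.5 kcal/mol and eight of ten fall between -5.7 kcal/mol and -3.3 kcal/mol; among those counted, this step lies inside that span. Given a further step of the class, the class's rule gives that step's reaction energy at ωB97M-V/def2-TZVP as the one at B3LYP-D3(BJ)/def2-SVP less 4.5 kcal/mol, give or take 1.2 kcal/mol (how far that span reaches from its median); the margin tells how well the one level can stand in for the other in this class, not how accurate either is. For this step the rule yields -26.1 kcal/mol less 4.5 kcal/mol, that is -30.6 kcal/mol; the calculation at ωB97M-V/def2-TZVP has -29.6 kcal/mol; the two values lie 1.0 kcal/mol apart, inside the margin; without the median shift the two values lie 3.5 kcal/mol apart.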